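`C=C[C:1]#[N+:4][O-:3].COC(=O)C1=CC(=O)[CH:6]=[CH:9]C1=O`

The forecaster reasoned from the structures alone that the ring double bond between C6 and C9 should be strongly electron-poor. As drawn, from left to right, this step is a 1,3-dipolar cycloaddition of a nitrile oxide to an alkene. Partner A is `C=C[C:1]#[N+:4][O-:3]`, which bears C1, O3 and N4, and partner B is `COC(=O)C1=CC(=O)[CH:6]=[CH:9]C1=O`, which bears C6 and C9.

Read off the drawing, C1 carries a vinyl group and N4 stands between C1 and O3. The second molecule is a six-membered ring in which C6 and C9 each have a ring carbonyl as neighbour, and the ester group sits on the other ring double bond. C1-C9 forms and O3-C6 forms, so a new ring of five atoms closes through C1, N4, O3, C6 and C9.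

The forecaster argued that the two ring carbonyls and the ester group should all activate the double bond under attack. It concluded that the addition should be fast, and it judged the barrier accordingly. For the geometry of the saddle point, the forecaster mistook the carbon end of the dipole for the more nucleophilic terminus, which in a nitrile oxide is the oxygen. On that premise it expected the oxygen end to hang back, so that O3-C6 would stand noticeably longer than C1-C9. The forecaster argued that the forming bonds should still be long compared with their final lengths and that both molecules should be only slightly perturbed. It concluded that the transition state should lie early.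

The calculation takes up these matters one at a time. What follows is electronic energy at ωB97M-V/def2-TZVP on geometries from B3LYP-D3(BJ)/def2-SVP in the gas phase wherever nothing else is named, with each barrier counted from the separated molecules. The path runs in one stage. Next comes the height of the saddle point: the barrier in electronic energy above the separated molecules in the gas phase, always with the saddle point and the minima on both sides as optimised at B3LYP-D3(BJ)/def2-SVP, comes to 3.3 kcal/mol at B3LYP-D3(BJ)/def2-SVP, 11.0 kcal/mol at B3LYP/6-31G(d), 6.1 kcal/mol at PBE0-D3(BJ)/def2-TZVP, 10.9 kcal/mol at ωB97X-D/def2-TZVP and 8.1 kcal/mol at ωB97M-V/def2-TZVP. The blind forecast of 11.0 kcal/mol for the barrier in electronic energy above the separated molecules at ωB97M-V/def2-TZVP//B3LYP-D3(BJ)/def2-SVP in the gas phase came out 2.9 kcal/mol too high. For the step as a whole, the calculation gives a reaction energy in electronic energy between the separate, relaxed molecules of the two sides at ωB97M-V/def2-TZVP//B3LYP-D3(BJ)/def2-SVP in the gas phase that comes to -43.6 kcal/mol.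

What does the climb consist of? Bending the two molecules into their saddle-point geometries carries a cost: the electronic distortion energy of partner A at B3LYP-D3(BJ)/def2-SVP in the gas phase, 20.0 kcal/mol, is larger than that of partner B, 4.7 kcal/mol. Against that cost stands an electronic interaction energy of -21.3 kcal/mol between the two distorted partners at the transition state at B3LYP-D3(BJ)/def2-SVP in the gas phase.

The frontier orbitals of the separate molecules come next. Partner A has the HOMO of partner A at -6.8 eV at B3LYP-D3(BJ)/def2-SVP and the LUMO of partner A at -1.6 eV at B3LYP-D3(BJ)/def2-SVP. Partner B has the HOMO of partner B at -7.5 eV at B3LYP-D3(BJ)/def2-SVP and the LUMO of partner B at -3.9 eV at B3LYP-D3(BJ)/def2-SVP. Setting the two pairs crosswise, the gap from the HOMO of partner B to the LUMO of partner A at B3LYP-D3(BJ)/def2-SVP, 6.0 eV, is larger than the gap from the HOMO of partner A to the LUMO of partner B at B3LYP-D3(BJ)/def2-SVP, 2.9 eV. By bond order is meant the Wiberg bond order in the IAO basis, by charge the IAO charge, at B3LYP-D3(BJ)/def2-SVP. Charge also moves between the molecules: partner A has given up 0.07 e of charge at the transition state, and partner B has taken up 0.07 e of charge at the transition state.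

Now the geometry of the new contacts. The optimised saddle point has a C1-C9 distance of 2.14 Å at the transition state. The forecast of 2.18 Å for C1-C9 came out 0.04 Å too long, which counts as a hit. The oxygen-carbon contact stands at an O3-C6 distance of 2.26 Å. On that distance, the forecast of 2.45 Å for O3-C6 came out 0.19 Å too long. The product carries a C1-C9 distance of 1.53 Å at the product end of the path and an O3-C6 distance of 1.46 Å.

How far have the bonds changed at the saddle point? The computed structure has a C1-C9 bond order of 0.32 at the transition state and an O3-C6 bond order of 0.24. The three remaining bonds of the ring stand at a C1-N4 bond order of 2.02, a C9-C6 bond order of 1.50 and an N4-O3 bond order of 1.42. C1-C9 has covered 34% of the way to its product bond order, and O3-C6 has covered 26% of the way to its product bond order. On average the two forming bonds stand at 30% of their change in bond order, and the structure has a synchronicity of 0.87 at the transition state. As for the position of the saddle point on the path, the blind forecast that the transition state would be early holds: this is an early transition state.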